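`C=[C:3]([NH2:7])[CH2:4]O[C:2](CC)=[O:9]`

The ring of reacting atoms at the saddle point has six members, C3, C4, C2, O9, H7 and N7, and the step is drawn like this: `C=[C:3]([NH2:7])[CH2:4]O[C:2](CC)=[O:9]>>CC[C:2]1([OH:9])O[CH2:4]1.C=[C:3]=[NH:7]`. The bonds that change in this step: a carbon-carbon bond forms, a hydrogen-oxygen bond forms, a carbon-carbon bond breaks, a hydrogen-nitrogen bond breaks, a carbon-nitrogen single bond becomes a double bond and a carbon-oxygen double bond becomes a single bond; the members of its class, steps that start from one molecule, drawn from a public data set and recomputed here, share this pattern. The sorting looks at the changing bonds and at which of them share an atom, at nothing beyond in the molecule; the members hold up to 10 non-hydrogen atoms.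

The one reactant, `C=[C:3]([NH2:7])[CH2:4]O[C:2](=[O:9])CC`, is an ester. C3 carries a double bond to a terminal methylene, the amino group with N7 and H7 on it, and the methylene carbon C4. C4 bears the ester oxygen, and that oxygen is bonded to the carbonyl carbon C2, which holds the ethyl group and the double bond to O9. Two molecules stand on the product side. C4-C3 breaks and C4-C2 forms, N7-H7 breaks and O9-H7 forms. C2-O9 drops to a single bond, and C3-N7 rises to a double bond. The new feature of `CC[C:2]1([OH:9])[CH2:4]O1` is its three-membered ring of C2, C4 and the former ester oxygen, with C2 now bearing a hydroxyl group through O9 beside the ethyl group. In `C=[C:3]=[NH:7]`, C3 has double bonds to the terminal methylene and to N7, and N7 now bears one hydrogen.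

In this class one molecule passes through the saddle point; its barriers here are measured from the minimum at the reactant end of the path, at B3LYP-D3(BJ)/def2-SVP, gas phase, on that level's own geometries and harmonic frequencies. No vibration is ever at rest; what all of them keep at absolute zero is the zero-point energy, and its change enters the barrier. -5.6 kcal/mol: that is the correction of this step, whose barrier is 96.7 kcal/mol in electronic energy and 91.1 kcal/mol with zero-point energy. 53 steps counted for the class: a median correction of -3.3 kcal/mol, four in five between -4.6 kcal/mol and -1.9 kcal/mol; this step's correction lies under that range. A margin of 1.4 kcal/mol around the electronic barrier less 3.3 kcal/mol took in at least four in five of these steps: keep it for a further step. For this step the median correction gives 93.4 kcal/mol, the computed barrier 91.1 kcal/mol: a gap of 2.3 kcal/mol, outside the margin.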